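Student: Methanol and this enone are said to react in two different ways from the same two molecules. How do I tell the two apart?

Which bonds does each channel make and break, how far has each of them come at its saddle point, and how high does each barrier stand? Begin with the drawn structures. The reactants are `C=[C:4]([C:5](C)=[O:2])[CH3:7]` and `C[OH:1]`. C4 is the alkene carbon that carries the methyl group C7 and the acetyl carbon C5; O1 and H1 belong to the hydroxyl group of methanol.

In both channels O1 is bonded to C4 in the product, and O1 and H1 are no longer bonded. The fork lies in what C4 gives up. Channel 1 is `C=[C:4]([C:5](C)=[O:2])[CH3:7].C[OH:1]>>C=[C:4]([O:1]C)[C:5](C)([OH:2])[CH3:7]`. Here C4-O1 forms, C7-C4 breaks, C5-C7 forms, O1-H1 breaks and O2-H1 forms, while C5-O2 drops to a single bond. The methyl group is bonded to C4 in the reactant and to C5 in the product, the carbonyl oxygen O2 carries the former H1 in the product, and the product is one molecule, `C=C(OC)C(C)(C)O`. The reacting atoms at the transition state form a ring of six atoms.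

Channel 2 is `C[OH:1].C=[C:4](C)[C:5](C)=O>>C=[C:4](C)[O:1]C.C[CH:5]=O`. Here O1-C4 forms, C5-C4 breaks, O1-H1 breaks and H1-C5 forms. The acetyl group is cut from C4 and carries H1 in the product, which gives two molecules, `C=C(C)OC` and `CC=O`. The reacting atoms at the transition state form a ring of four atoms.

What does the saddle point of channel 1 look like? The optimised structure has 1.71 Å for C5-C7 and 2.35 Å for C4-O1 and 1.66 Å for O2-H1 and 2.17 Å for C7-C4 and 1.01 Å for O1-H1 at the transition state of channel 1. To speak of how far a bond has changed, one convention is needed: by bond order is meant the Wiberg bond order in the IAO basis, by charge the IAO charge, at B3LYP-D3(BJ)/def2-SVP on the data set's geometries. Of the carbon-carbon bond to the methyl group and the bond to methanol's oxygen, which has changed by the greater share? C7-C4 is further along than C4-O1 at the transition state of channel 1. For the new bond of the methyl group, at the transition state of channel 1, C5-C7 is further along than C4-O1. And the hydrogen? At the transition state of channel 1, C7-C4 is further along than O1-H1, and at the transition state of channel 1, O2-H1 is less advanced than C5-C7. For the methanol side of the ring, at the transition state of channel 1, O1-H1 and C4-O1 are about equally far along. As a whole, the transition state of channel 1 is early.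

Now channel 2. Its saddle point shows 1.68 Å for H1-C5 and 1.65 Å for O1-C4 and 1.07 Å for O1-H1 and 2.08 Å for C5-C4 at the transition state of channel 2. How do the two bonds at C4 compare? At the transition state of channel 2, C5-C4 and O1-C4 are about equally far along. Against the hydrogen's new bond, O1-C4 is further along than H1-C5 at the transition state of channel 2, and against its old one, at the transition state of channel 2, C5-C4 is further along than O1-H1. As a whole, the transition state of channel 2 is central.

Do the charges on methanol's oxygen differ between the two saddle points? Channel 1 has a charge of -0.53 e on O1 at the transition state of channel 1. Channel 2 has a charge of -0.34 e on O1 at the transition state of channel 2.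

Now the energies, with their convention: the level is B3LYP-D3/TZVP in the gas phase and the energies are given in electronic energy, unless something else is named; a barrier is counted from the separate reactants, each as the data set optimised it on its own. The energies are the RGD1 data set's own, at B3LYP-D3/TZVP; the set assigned each saddle point to its reaction with a trained classifier and reports no path followed from any of them at a DFT level; bond orders and charges are ours, at B3LYP-D3(BJ)/def2-SVP on the data set's geometries. For the two product sides, the reaction energy in electronic energy at B3LYP-D3/TZVP in the gas phase (between the molecules of the two sides, each as the data set optimised it on its own) on channel 2, 10.9 kcal/mol, is higher than that on channel 1, -2.8 kcal/mol. How high are the barriers? In the calculation, going from channel 1 to channel 2 raises the barrier in electronic energy at B3LYP-D3/TZVP in the gas phase (above the separate reactants, each as the data set optimised it on its own) by 11.6 kcal/mol, from 77.7 kcal/mol to 89.3 kcal/mol. No winner is named among these channels: the data set holds further channels from this reactant that are not told here.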